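I read the ends of the molecules before anything else. The drawing is `C[C:4]#[N+:2][CH2-:9].C[C:3](C)=[CH:8]C1OCCO1>>C[C:4]1=[N:2][CH2:9][C@H:8](C2OCCO2)[C:3]1(C)C`. On the left, C4 carries a methyl group and is bonded to N2. N2 bears the formal positive charge and is bonded to C9, a methylene end with the formal negative charge. In the alkene, C3 carries two methyl groups. C8 carries one hydrogen and a five-membered ring with two oxygens, attached through the carbon between those oxygens. So the two alkene carbons are unlike. I pair the atoms as drawn: C4-C3 forms, and C9-C8 forms. C3-C8 drops to a single bond, and C4-N2 drops from a triple to a double bond. The product has a new five-membered ring through C4, N2, C9, C8 and C3, and the ring with the two oxygens stays on C8.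

The step drawn here, read from left to right, is a 1,3-dipolar cycloaddition of a nitrile ylide to an alkene.

I take the saddle point and the minima on both sides as optimised at B3LYP-D3(BJ)/def2-SVP. Every other level here is a single point on those structures. Two questions are open. How high is the barrier at each level? What is the reaction energy at each level?

Unless the sentence names something else, read every energy as electronic energy at B3LYP-D3(BJ)/def2-SVP in the gas phase and every barrier as measured from the separated molecules.

I start with the level of the geometry itself. The calculation gives a barrier of 3.2 kcal/mol at B3LYP-D3(BJ)/def2-SVP in the gas phase, in electronic energy, above the separated molecules. For the whole step I note a -72.8 kcal/mol reaction energy at B3LYP-D3(BJ)/def2-SVP in the gas phase, in electronic energy, between the separate, relaxed molecules of the two sides.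

Now I keep the structures and turn to B3LYP/6-31G(d). Here the step has a barrier of 11.3 kcal/mol at B3LYP/6-31G(d)//B3LYP-D3(BJ)/def2-SVP in the gas phase, in electronic energy, above the separated molecules. From reactants to product I write down a -65.2 kcal/mol reaction energy at B3LYP/6-31G(d)//B3LYP-D3(BJ)/def2-SVP in the gas phase, in electronic energy, between the separate, relaxed molecules of the two sides. Set against B3LYP-D3(BJ)/def2-SVP, B3LYP/6-31G(d)//B3LYP-D3(BJ)/def2-SVP raises the barrier, counted from the separated molecules, by 8.1 kcal/mol; both barriers are in electronic energy in the gas phase.

One level remains, ωB97X-D/def2-SVP. The same saddle point now comes out with a barrier of 5.4 kcal/mol at ωB97X-D/def2-SVP//B3LYP-D3(BJ)/def2-SVP in the gas phase, in electronic energy, above the separated molecules. The two sides of the step are separated by a -83.0 kcal/mol reaction energy at ωB97X-D/def2-SVP//B3LYP-D3(BJ)/def2-SVP in the gas phase, in electronic energy, between the separate, relaxed molecules of the two sides. Set against B3LYP-D3(BJ)/def2-SVP, ωB97X-D/def2-SVP//B3LYP-D3(BJ)/def2-SVP raises the barrier, counted from the separated molecules, by 2.2 kcal/mol; both barriers are in electronic energy in the gas phase.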